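`COC(=O)Cc1cc[c:1](-[c:7]2[n:8][o:6][c:5](=O)[o:3]2)s1`

C1, a carbon of the thiophene ring next to sulfur, bears the five-membered ring through C7, and the other carbon next to sulfur bears a methylene group with the ester group on it. In the five-membered ring, C7 is bonded to N8 and O3, O6 links N8 to C5, and C5 carries a carbonyl oxygen besides its bonds to O6 and O3. The reaction as drawn is `COC(=O)Cc1cc[c:1](-[c:7]2[n:8][o:6][c:5](=O)[o:3]2)s1>>COC(=O)Cc1cc[c:1]([N:8]=[C:7]=[O:3])s1.O=[C:5]=[O:6]`. The step drawn here, read from left to right, is a loss of carbon dioxide from a dioxazolone to an isocyanate (the Lossen type). C1-N8 forms, while C1-C7, N8-O6 and C5-O3 break. C5, O6 and the carbonyl oxygen leave as carbon dioxide, `O=C=O`, and C1 carries N8 in the isocyanate `COC(=O)Cc1ccc(N=C=O)s1`.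

The forecaster reasoned that N8-O6 and C5-O3 would be the two weak links of the ring. The forecaster expected the stretching of these two bonds to open the ring first. The forecaster thought that the shift of C1 from C7 to N8 would become favourable only once N8 had lost O6. C5-O3 should therefore change before C1-C7. The forecaster concluded that such a lag would appear as two stages through one saddle point. The forecaster judged that the transition state would be central, with the ring bonds partly cleaved and the shift deferred. The forecaster reasoned that the electron-rich thiophene ring would ease the migration of C1, and that this would keep the barrier in check.

Unless the sentence names something else, read every energy as electronic energy at B3LYP-D3(BJ)/def2-SVP in the gas phase and every barrier as measured from the minimum at the reactant end of the path. Bond orders are Wiberg bond orders in the IAO basis. Attention goes to C1 and N8, where the point at 1% of the stretch of the path in which the bonds change has an electronic energy at B3LYP-D3(BJ)/def2-SVP in the gas phase of 10.4 kcal/mol above the minimum at the reactant end of the path, with 2.37 Å for C1-N8 (bond order 0.02), 1.48 Å for C1-C7 (1.03), 1.48 Å for N8-O6 (0.94), 1.50 Å for C5-O3 (0.85). Where does the transition state lie? 32% of the stretch of the path in which the bonds change lies before the transition state. The climb to that transition state comes out as a barrier of 43.5 kcal/mol above the minimum at the reactant end of the path, in electronic energy at ωB97M-V/def2-TZVP//B3LYP-D3(BJ)/def2-SVP in the gas phase, and as a barrier of 39.7 kcal/mol above the minimum at the reactant end of the path, in electronic energy at B3LYP-D3(BJ)/def2-SVP in the gas phase. The blind forecast of 30.0 kcal/mol for the barrier in electronic energy above the minimum at the reactant end of the path at B3LYP-D3(BJ)/def2-SVP in the gas phase came out 9.7 kcal/mol too low. As to its place between the two ends of the path, the blind forecast that the transition state would be central holds: at the transition state the four forming and breaking bonds stand, on average, at 44% of their change in bond order; under 40% counts as early and over 60% as late, so it is central; the per cent of the stretch measures something else, the place on the way.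

Do the bonds change together or one after the other? The blind forecast that C5-O3 would change before C1-C7 along the path holds: along the path C1-C7 lags behind C5-O3. In figures, C5-O3 has made half of its change by 19% of the stretch of the path in which the bonds change, while C1-C7 has made half of its change by 64% of that stretch. The blind forecast that the path would run in two stages does not hold: the path runs in one stage.

The bonds at N8 and O3 are the next to inspect, and for them the point at 49% of the stretch of the path in which the bonds change has an electronic energy at B3LYP-D3(BJ)/def2-SVP in the gas phase of 31.7 kcal/mol above the minimum at the reactant end of the path, with 1.88 Å for C1-N8 (bond order 0.47), 1.53 Å for C1-C7 (0.76), 2.24 Å for N8-O6 (0.07), 2.25 Å for C5-O3 (0.09). The point at 49% of that stretch is not the path's end: its energy stands 74.9 kcal/mol above the minimum at the product end of the path. The step as a whole has a reaction energy that comes to -43.2 kcal/mol between the minima at the two ends of the path, in electronic energy at B3LYP-D3(BJ)/def2-SVP in the gas phase.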